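`CS[C:3](=[S:7])[O:9][CH2:5][CH2:8]C=O`

I start with what is drawn. C3 carries a methylthio group, a double bond to S7 and a single bond to O9. O9 leads to the methylene carbon C5. C5 is joined to C8, and C8 bears H8 and an aldehyde group. The step as drawn is `CS[C:3](=[S:7])[O:9][CH2:5][CH2:8]C=O>>CS[C:3]([SH:7])=[O:9].O=C[CH:8]=[CH2:5]`.

As drawn, from left to right, this step is a Chugaev elimination.

I read off the bonds. H8-S7 forms. H8-C8 breaks. C5-O9 breaks. C8-C5 rises to a double bond. O9-C3 rises to a double bond. C3-S7 drops to a single bond. At the transition state the reacting atoms form a ring of six atoms. The carbonyl group on C8 is s-cis there.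

How high should this climb be? The forecaster reasoned that the aldehyde would make H8 more acidic than a plain alkyl hydrogen. It expected the hydrogen transfer to be easier for that reason. It argued that part of the conjugation in the product would already be felt at the transition state. The forecaster concluded that the barrier would sit somewhat below that of an unactivated case.

And the energy of the whole step? The forecaster reasoned that the new sulfur-hydrogen bond, the carbon-carbon pi bond and the trade of a weak carbon-sulfur double bond for a strong carbon-oxygen double bond would pay back the two bonds that break. It expected conjugation in the product to help further. The forecaster concluded that the electronic energy change would be near thermoneutral and slightly uphill.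

Now I need a convention: energies are given in electronic energy at ωB97M-V/def2-TZVP//B3LYP-D3(BJ)/def2-SVP in the gas phase, unless something else is named, and a barrier is counted from the reactant at its lowest located minimum. The calculation places the saddle point at a barrier in electronic energy above the reactant at its lowest located minimum at ωB97M-V/def2-TZVP//B3LYP-D3(BJ)/def2-SVP in the gas phase that comes to 40.5 kcal/mol.

The blind forecast of 32.0 kcal/mol for the barrier in electronic energy above the reactant at its lowest located minimum at ωB97M-V/def2-TZVP//B3LYP-D3(BJ)/def2-SVP in the gas phase was 8.5 kcal/mol too low.

I commit to that bare figure and move on to the next kind of energy. With zero-point energy I have a barrier in electronic energy with zero-point energy above the reactant at its lowest located minimum at ωB97M-V/def2-TZVP//B3LYP-D3(BJ)/def2-SVP in the gas phase that comes to 35.5 kcal/mol. At the geometry's own level, going from electronic energy to electronic energy with zero-point energy at B3LYP-D3(BJ)/def2-SVP in the gas phase lowers the barrier, counted from the reactant at its lowest located minimum, by 5.0 kcal/mol.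

Enthalpy is next, and here I find a barrier in enthalpy above the reactant at its lowest located minimum at ωB97M-V/def2-TZVP//B3LYP-D3(BJ)/def2-SVP in the gas phase that comes to 35.6 kcal/mol.

Then free energy, where I read a barrier in free energy (harmonic, 1 atm) above the reactant at its lowest located minimum at ωB97M-V/def2-TZVP//B3LYP-D3(BJ)/def2-SVP in the gas phase that comes to 35.3 kcal/mol. The same comparison at the geometry's own level says that going from electronic energy to free energy (harmonic, 1 atm) at B3LYP-D3(BJ)/def2-SVP in the gas phase lowers the barrier, counted from the reactant at its lowest located minimum, by 5.2 kcal/mol. Treating the low modes separately brings a barrier in free energy (low modes after Grimme, 1 atm) above the reactant at its lowest located minimum at ωB97M-V/def2-TZVP//B3LYP-D3(BJ)/def2-SVP in the gas phase that comes to 35.4 kcal/mol.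

A standard state fixes the pressure or concentration at which each species is counted in a free energy. On the molar standard state I get a barrier in free energy (harmonic, 1 M) above the reactant at its lowest located minimum at ωB97M-V/def2-TZVP//B3LYP-D3(BJ)/def2-SVP in the gas phase that comes to 35.3 kcal/mol. With the low modes treated as well, the last entry of this line is a barrier in free energy (low modes after Grimme, 1 M) above the reactant at its lowest located minimum at ωB97M-V/def2-TZVP//B3LYP-D3(BJ)/def2-SVP in the gas phase that comes to 35.4 kcal/mol.

Now I keep the geometries and change the level. On the geometries optimised at B3LYP-D3(BJ)/def2-SVP, the saddle point's and those of the minima on both sides, the barrier in electronic energy above the reactant at its lowest located minimum in the gas phase comes to 35.1 kcal/mol at B3LYP-D3(BJ)/def2-SVP, 37.1 kcal/mol at B3LYP/6-31G(d), 33.5 kcal/mol at B3LYP-D3(BJ)/def2-TZVP, 44.7 kcal/mol at M06-2X/6-31G(d) and 40.5 kcal/mol at ωB97M-V/def2-TZVP.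

I take the shifts one at a time. In electronic energy in the gas phase, the change from B3LYP-D3(BJ)/def2-SVP to B3LYP/6-31G(d)//B3LYP-D3(BJ)/def2-SVP raises the barrier, counted from the reactant at its lowest located minimum, by 2.0 kcal/mol. In electronic energy in the gas phase, the change from B3LYP-D3(BJ)/def2-SVP to B3LYP-D3(BJ)/def2-TZVP//B3LYP-D3(BJ)/def2-SVP lowers the barrier, counted from the reactant at its lowest located minimum, by 1.6 kcal/mol. In electronic energy in the gas phase, the change from B3LYP-D3(BJ)/def2-SVP to M06-2X/6-31G(d)//B3LYP-D3(BJ)/def2-SVP raises the barrier, counted from the reactant at its lowest located minimum, by 9.6 kcal/mol.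

Where does the step lead? The path shows a 7.3 kcal/mol reaction energy in electronic energy between the minima at the two ends of the path at ωB97M-V/def2-TZVP//B3LYP-D3(BJ)/def2-SVP in the gas phase. The same path also has a 6.7 kcal/mol reaction energy in electronic energy between the minima at the two ends of the path at B3LYP-D3(BJ)/def2-SVP in the gas phase. The calculation adds a 10.3 kcal/mol reaction energy in electronic energy between the separate, relaxed molecules of the two sides at ωB97M-V/def2-TZVP//B3LYP-D3(BJ)/def2-SVP in the gas phase.

The blind forecast of 3.0 kcal/mol for the reaction energy in electronic energy between the separate, relaxed molecules of the two sides at ωB97M-V/def2-TZVP//B3LYP-D3(BJ)/def2-SVP in the gas phase was 7.3 kcal/mol too low.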